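The forecaster thought first of a vinyl group changing places between the two nitrogens of one framework. In `C=[CH:5][N:1](N)/[C:3](N)=[N:4]/C` the vinyl carbon C5 is bonded to N1, which also carries an amino group. N4 carries a methyl group and is drawn with a double bond to C3. In `C=[CH:5][N:4](C)/[C:3](N)=[N:1]/N` C5 is bonded to N4 and the double bond is drawn between C3 and N1. One carbon leaves one nitrogen and binds the other, so the reacting atoms N1, C3, N4 and C5 make up a ring of four atoms at the transition state.

How costly would such a passage be? The forecaster reasoned that a four-centre shift of a single bond could find no proper cyclic overlap. It thought that the vinyl pi system should ease the passage only in part. The amino and methyl groups were expected to stabilise some charge separation in the bridged structure, and the forecaster judged that this would take away only some of the cost. The barrier was therefore expected to lie above that of a bond rotation or of a six-centre shift.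

Where on the path would the saddle point lie? The forecaster argued that the two nitrogens should be chemically alike, so that the two ends of the path should be close in energy. It expected a transition state about midway. Both bonds to C5 were expected to be stretched beyond a normal single bond between carbon and nitrogen. The forecaster thought that the new bond would be the shorter of the two, since the methyl-bearing nitrogen should be the better nucleophile.

Now the geometry. The optimised reactant has an N1-C5 distance of 1.39 Å at the reactant end of the path, and the saddle point shows an N1-C5 distance of 1.68 Å at the transition state. For this bond, the forecast of 1.97 Å for N1-C5 came out 0.29 Å too long.

On the other side of C5 the saddle point has a C5-N4 distance of 1.64 Å, and the bond ends as a C5-N4 distance of 1.40 Å at the product end of the path. The blind forecast of 1.95 Å for C5-N4 at the transition state came out 0.31 Å too long.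

How high is the climb? As a convention, barriers are counted from the minimum at the reactant end of the path; unless something else is named they are given in electronic energy, in the gas phase, at ωB97M-V/def2-TZVP//B3LYP-D3(BJ)/def2-SVP. In the calculation, keeping the structures of the saddle point and of the minima on both sides as B3LYP-D3(BJ)/def2-SVP gave them, the barrier in electronic energy above the minimum at the reactant end of the path in the gas phase is 56.1 kcal/mol at B3LYP-D3(BJ)/def2-SVP, 56.8 kcal/mol at M06-2X/def2-TZVP and 54.6 kcal/mol at ωB97M-V/def2-TZVP. On the height of the barrier, the blind forecast of 45.0 kcal/mol for the barrier in electronic energy above the minimum at the reactant end of the path at ωB97M-V/def2-TZVP//B3LYP-D3(BJ)/def2-SVP in the gas phase came out 9.6 kcal/mol too low.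

How far have the bonds come at the top? Here the charges are IAO charges and the bond orders are of Wiberg's kind, in the IAO basis, at B3LYP-D3(BJ)/def2-SVP. By that measure C5-N4 has covered 62% of the way to its product bond order at the transition state, and N1-C5 has covered 42% of the way to its product bond order. The calculation finds that on average the two forming and breaking bonds stand at 52% of their change in bond order. Regarding the place of the saddle point on the path, the blind forecast that the transition state would be central holds: the saddle point is central.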